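Look first at what sits around the reacting atoms in `CC[C:1](/[CH:6]=[N:4]/c1c(F)c(F)c(F)c(F)c1F)=[N+:8]=[N-:7]>>CC[c:1]1[cH:6][n:4](-c2c(F)c(F)c(F)c(F)c2F)[n:7][n:8]1`: an ethyl group on C1 and a pentafluorophenyl ring on N4. The step drawn here, read from left to right, is a ring closure of an alpha-diazoimine to a 1,2,3-triazole. C1 is the diazo carbon, and it carries three things: the ethyl group, the diazo unit through N8, and the imine carbon C6. The diazo unit runs from C1 through N8 to N7. N7 is its free end, drawn with the formal negative charge, and N8 carries the formal positive charge. C6 bears one hydrogen and is double-bonded to N4. N4 is the imine nitrogen, with the aryl ring attached directly to it, and all five remaining ring positions of that aryl group carry fluorine. The whole starting material is one neutral open-chain molecule, and no second partner enters the drawing.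

The one bond drawn as new is N4-N7, which joins the free end of the diazo unit to the imine nitrogen. Closing it gives a five-membered ring of C1, C6, N4, N7 and N8. N4-C6 and C1-N8 drop to single bonds, and C6-C1 gains double-bond character. The formal charges on N7 and N8 are gone in the product, where N4 now bears three groups: C6, N7 and the aryl ring.

Harmonic frequencies, geometries and energies all come from B3LYP-D3(BJ)/def2-SVP; an ideal gas, 1 atm, 298.15 K; both barriers are heights above the minimum at the reactant end of the path; throughout this class one molecule passes through the saddle point. A Gibbs free energy of activation adds to the electronic barrier the changes in zero-point energy, thermal enthalpy and, times minus the temperature, entropy. A correction of +0.6 kcal/mol leads from this step's barrier of 6.9 kcal/mol in electronic energy to 7.5 kcal/mol in free energy. By itself the entropy term is +1.6 kcal/mol: on one molecule's way to the saddle point, translation and nearly all rotation stay as they were. Four in five corrections among 39 counted steps of this class fall between +0.2 kcal/mol and +1.1 kcal/mol; the median is +0.8 kcal/mol; the step told here lies inside that range. For a further step of the class: its electronic barrier plus 0.8 kcal/mol, margin 0.6 kcal/mol: enough in at least four of five counted steps. Here: 6.9 kcal/mol plus 0.8 kcal/mol makes 7.7 kcal/mol, against 7.5 kcal/mol computed: 0.2 kcal/mol apart, inside the margin.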